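Exam question: how does the ring of `C[C@]1(c2ccoc2)CC(=O)O1` come apart on the way to `C=C(C)c1ccoc1` and `O=C=O`, and how high is the barrier?

The answer begins at the reactant end of the path, with the closed ring, labelled `C[C@:1]1(c2ccoc2)[CH2:4][C:5](=O)[O:9]1`. This ring has four members: C1, C4, C5 and O9. C1 carries a methyl group and a furan ring, which is joined to C1 through one of its carbons, and C1 is the stereocentre of the molecule. C4 is a methylene group between C1 and C5. C5 is the carbonyl carbon and bears a double-bonded oxygen outside the ring. O9, the ring oxygen, links C5 to C1.

The whole change is `C[C@:1]1(c2ccoc2)[CH2:4][C:5](=O)[O:9]1>>C[C:1](c1ccoc1)=[CH2:4].O=[C:5]=[O:9]`. On the right of the arrow the ring is gone. C1 and C4 are now the two carbons of an alkene, with the methyl group and the furan ring both on C1, while C5, O9 and the carbonyl oxygen make up carbon dioxide. Two bonds break, C4-C5 and C1-O9. The bond C4-C1 rises to a double bond, and so does O9-C5. The furan ring and the methyl group keep their bonds as drawn.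

The step drawn here, read from left to right, is a loss of carbon dioxide from a beta-lactone ([2+2] cycloreversion to an alkene).

Three things are open. Where on the path does the transition state lie? Do C4-C5 and C1-O9 break together or one after the other? How high is the barrier?

The account follows the two ring bonds through their lengths and bond orders. By bond order is meant the Wiberg bond order in the IAO basis, by charge the IAO charge. Energies come in beside them. Unless something else is named, an energy here is an electronic energy at B3LYP-D3(BJ)/def2-SVP in the gas phase, and a barrier is counted from the minimum at the reactant end of the path.

In the four-membered ring, at 2% of the stretch of the path in which the bonds change the electronic energy at B3LYP-D3(BJ)/def2-SVP in the gas phase is 6.2 kcal/mol above the minimum at the reactant end of the path, with C4-C5 at 1.51 Å (bond order 0.94), C1-O9 at 1.63 Å (0.78).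

The next place to look is the top of the path, where the question of position gets its answer. The transition state comes at 56% of the stretch of the path in which the bonds change. Judged by how far the bond changes have come, the transition state is central. The ring is again the place to look, and at 56% of the stretch of the path in which the bonds change the electronic energy at B3LYP-D3(BJ)/def2-SVP in the gas phase is 28.5 kcal/mol above the minimum at the reactant end of the path, with C4-C5 at 1.69 Å (bond order 0.67), C1-O9 at 2.29 Å (0.13).

How high is that top? The calculation gives a barrier in electronic energy above the minimum at the reactant end of the path at B3LYP-D3(BJ)/def2-SVP in the gas phase that comes to 28.5 kcal/mol. Beside it stands a barrier in electronic energy above the minimum at the reactant end of the path at ωB97M-V/def2-TZVP//B3LYP-D3(BJ)/def2-SVP in the gas phase that comes to 34.9 kcal/mol.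

That leaves the sequence of the two breaking bonds. C1-O9 is further along than C4-C5 at the transition state. As for the whole path, along the path C1-O9 changes before C4-C5. C1-O9 is half changed at 35% of the stretch of the path in which the bonds change. Then, for the other ring bond, C4-C5 is half changed at 66% of that stretch. The shape of the profile comes next. The path has a single stage.

The point to inspect next lies beyond the transition state, with the eye on the carbon-carbon bond of the ring. On that side of the path, at 73% of the stretch of the path in which the bonds change the electronic energy at B3LYP-D3(BJ)/def2-SVP in the gas phase is 21.3 kcal/mol above the minimum at the reactant end of the path, with C4-C5 at 1.91 Å (bond order 0.36), C1-O9 at 2.42 Å (0.03).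

The point at 73% of that stretch is not the path's end: its energy stands 35.6 kcal/mol above the minimum at the product end of the path. The step has a reaction energy of -14.3 kcal/mol in electronic energy between the minima at the two ends of the path at B3LYP-D3(BJ)/def2-SVP in the gas phase.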